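`[CH:2]#[N+:3][CH2-:8].[CH2:4]=[O:6]`

A single group separates the two reactions: the carbon C4 of the carbonyl molecule bears a hydrogen in one member and a methyl group in the other. Both members start from the same molecule, `C#[N+][CH2-]`, and the hydrogen member is drawn in full as `[CH:2]#[N+:3][CH2-:8].[CH2:4]=[O:6]>>[CH:2]1=[N:3][CH2:8][O:6][CH2:4]1`. In the methyl member, `C[CH:4]=[O:6]` takes the place of `[CH2:4]=[O:6]`, and the ring that closes is `C[C@H:4]1[CH:2]=[N:3][CH2:8][O:6]1`. The drawn structures show that C2-C4 and C8-O6 form, that C2-N3 drops to a double bond, and that C4-O6 drops to a single bond. The varied group sits directly on a reacting atom: C4 gains a new bond to C2 and keeps its bond to O6. How high is the barrier in each member with the group in place? How far have the new bonds come at the transition state, what charge sits on C4 and on O6, and where does the step end?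

Throughout, energies are given in electronic energy at ωB97M-V/def2-TZVP//B3LYP-D3(BJ)/def2-SVP in the gas phase, unless something else is named, and a barrier is counted from the separated molecules. For the barrier itself, from the hydrogen member to the methyl member the barrier in electronic energy above the separated molecules at ωB97M-V/def2-TZVP//B3LYP-D3(BJ)/def2-SVP in the gas phase goes up by 4.3 kcal/mol, from -1.7 kcal/mol to 2.6 kcal/mol.

For the transition states, by bond order is meant the Wiberg bond order in the IAO basis, by charge the IAO charge, at B3LYP-D3(BJ)/def2-SVP. The methyl group stands on C4. The bond to ask about next is C2-C4, the new bond at that atom, and with it the other new bond, C8-O6. How far have these two come? In the calculation, the mean share of their change in bond order that the two forming bonds have made at the transition state of the hydrogen member, 23%, is smaller than that at the transition state of the methyl member, 29%. As for the place on the path, the transition state is early in both members.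

The charge on the carbon that carries the group comes next. At that atom, the charge on C4 at the transition state of the hydrogen member, 0.07 e, is more negative than that at the transition state of the methyl member, 0.20 e. The other end of the carbonyl group, O6, carries -0.48 e on O6 at the transition state of the hydrogen member and -0.50 e on O6 at the transition state of the methyl member. For the remaining points of comparison, the two members are about the same in the charge on C2, the charge on C8 and the synchronicity, all at the transition state.

The step ends in the closed ring, `C1=NCOC1` for the hydrogen member and `C[C@H]1C=NCO1` for the methyl member. For these two end points, the reaction energy in electronic energy between the separate, relaxed molecules of the two sides at ωB97M-V/def2-TZVP//B3LYP-D3(BJ)/def2-SVP in the gas phase for the methyl member, -60.6 kcal/mol, is higher than that for the hydrogen member, -65.6 kcal/mol. The barriers can also be read at the level used for the geometries: the barrier in electronic energy above the separated molecules at B3LYP-D3(BJ)/def2-SVP in the gas phase for the hydrogen member, -3.1 kcal/mol, is lower than that for the methyl member, 1.3 kcal/mol.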